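`c1cc([C@@H:11]2[C@@H:6]3[CH:10]=[CH:1][C@@H:7]([CH:5]=[CH:2]3)[CH2:4]2)co1`

What has to happen to the bonds C6-C11, C7-C4 and C4-C11 in the step `c1cc([C@@H:11]2[C@@H:6]3[CH:10]=[CH:1][C@@H:7]([CH:5]=[CH:2]3)[CH2:4]2)co1>>[cH:1]1[cH:10][cH:6][cH:2][cH:5][cH:7]1.c1cc([CH:11]=[CH2:4])co1`, and what does the calculation give for this step and for a further step of its class?

As drawn, from left to right, this step is a retro-Diels-Alder loss of an alkene from a bicyclooctadiene to an arene.

C6-C11 and C7-C4 break, and C4-C11, drawn single in the reactant, rises to a double bond. The reactant is a bicyclooctadiene with a furan ring on one bridge. Its bridgeheads are C6 and C7, each with one hydrogen. Three bridges join them: C10-C1 and C5-C2, each drawn double, and C4-C11, drawn single. C11 carries one hydrogen and the furan ring, attached through the ring carbon beta to the oxygen. C4 is a methylene carbon with two hydrogens. The product side holds two separate molecules. One is benzene, whose ring is C1, C10, C6, C2, C5 and C7 in that order. The other is a vinylfuran, attached through that same ring carbon: C11, with its hydrogen, is the vinyl carbon bonded to the furan ring, and C4 is the terminal carbon.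

The comparison is of electronic energies in the gas phase; the geometries come from B3LYP-D3(BJ)/def2-SVP and stay the same at both levels; a reaction energy is the difference between the separate, relaxed molecules of the two sides.

For this step the calculation gives a reaction energy of -18.8 kcal/mol at B3LYP/def2-SVP and of -9.1 kcal/mol at B3LYP-D3(BJ)/def2-SVP: a shift of +9.7 kcal/mol.

In this class, with 149 steps counted, shifts run from +7.2 kcal/mol to +9.4 kcal/mol in eight cases of ten, with a median of +8.0 kcal/mol; this step is among those counted and lies over that span.

On a further step of the class, add 8.0 kcal/mol to its reaction energy at B3LYP/def2-SVP to estimate the one at B3LYP-D3(BJ)/def2-SVP; the margin is 1.4 kcal/mol, that span's farthest reach from its median; it is the shift's spread that the margin measures: how near either level comes to the true value is another matter.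

Worked on this step, -18.8 kcal/mol plus 8.0 kcal/mol makes -10.8 kcal/mol; at B3LYP-D3(BJ)/def2-SVP the calculation gives -9.1 kcal/mol; the difference, 1.7 kcal/mol, is outside the margin.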